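`N/[CH:2]=[C:9](/O)[N:7]=[CH2:8]`

The bond to be made is C2-C8, while C9-C2, C9-N7 and C8-N7 stay in place and change their order in `N/[CH:2]=[C:9](/O)[N:7]=[CH2:8]>>N[C@H:2]1[CH2:8][N:7]=[C:9]1O`. What changes in this step is this: a carbon-carbon bond forms, a carbon-nitrogen single bond becomes a double bond, a carbon-carbon double bond becomes a single bond and a carbon-nitrogen double bond becomes a single bond; the class of this step holds steps that start from one molecule, taken from a public data set and computed anew, that share one pattern of such changes with it. The class takes in which changing bonds share an atom and leaves out all else in a structure; in size the members go up to 10 non-hydrogen atoms. The reactant is a neutral open chain with the backbone C2, C9, N7, C8, and its two double bonds lie between C2 and C9 and between N7 and C8, joined by the C9-N7 single bond. C2 carries an amino group and one hydrogen, C9 carries a hydroxyl group and no hydrogen, N7 carries no hydrogen, and C8 is a methylene end with two hydrogens. As drawn, the amino and hydroxyl groups lie trans across the C2-C9 double bond, which places the amino group cis to N7. The two ends of the chain, C2 and C8, are the atoms that join. At the saddle point the reacting atoms C2, C9, N7 and C8 form a ring of four atoms. The new C2-C8 bond gives a product with a four-membered ring of three carbons and one nitrogen, whose one double bond lies between C9 and N7. C2 is now a stereocentre, drawn with one configuration, and C8 is a ring methylene group. Both barriers are electronic energies in the gas phase, counted from the minimum at the reactant end of the path, on geometries from B3LYP-D3(BJ)/def2-SVP. 43.4 kcal/mol at B3LYP/def2-SVP, 43.5 kcal/mol at B3LYP-D3(BJ)/def2-SVP: this step's barrier moves by +0.1 kcal/mol between the two. Of its class 289 steps are computed alike: for them that move has a median of -0.3 kcal/mol, and eight of ten lie between -0.8 kcal/mol and +0.1 kcal/mol: this step lies at the upper edge of that span. In the median the class hardly moves, by -0.3 kcal/mol: what matters is the allowance; for a next step computed alike expect the barrier at B3LYP-D3(BJ)/def2-SVP within 0.5 kcal/mol of its barrier at B3LYP/def2-SVP plus the class's median: of the steps counted, eight of ten or more bear that out. With nothing added this step's barrier at B3LYP/def2-SVP lies 0.1 kcal/mol from the one at B3LYP-D3(BJ)/def2-SVP; the class's median brings it to 43.1 kcal/mol, which is 0.4 kcal/mol off: within the allowance; for this one step adding the median widens the miss. This step belongs to the 289 steps counted.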